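In `C[C@@H:1]1[CH:5]=[C:6](OC(F)(F)F)[CH2:3][N:9]=[N:4]1>>C/[CH:1]=[CH:5]\[C:6](OC(F)(F)F)=[CH2:3].[N:9]#[N:4]` the bonds to be broken are C1-N4 and C3-N9; what has to be made are the double bonds C1-C5 and C6-C3 and the triple bond N9-N4, each from a bond that already joins those two atoms. The step drawn here, read from left to right, is a retro-Diels-Alder loss of dinitrogen from a 3,6-dihydropyridazine to a diene. The reactant is a six-membered ring of four carbon atoms and two adjacent nitrogen atoms. Within this ring N9 and N4 share a double bond, and C5 and C6 share a second double bond. C1 is a stereocentre: it bears a methyl group and one hydrogen, and it is joined to N4 and C5. C3 is a methylene carbon joined to N9 and C6. C5 bears one hydrogen, and C6 bears the trifluoromethoxy group through its oxygen atom. C1-N4 breaks and C3-N9 breaks in the same step, and the two nitrogen atoms leave as dinitrogen, `[N:9]#[N:4]`, in which N9-N4 is a triple bond. C5-C6 drops to a single bond. C1-C5 rises to a double bond, and C6-C3 rises to a double bond. The product `C/[CH:1]=[CH:5]\[C:6](OC(F)(F)F)=[CH2:3]` is an open chain with its two double bonds joined through C5-C6. C1 now bears the methyl group and one hydrogen as a vinylic carbon, with the methyl group and C6 drawn cis across the new double bond. C3 is now a methylene end, and the trifluoromethoxy group stands on the inner carbon C6. Counted from the reactant at its lowest located minimum: electronic energies, gas phase, geometries from B3LYP-D3(BJ)/def2-SVP throughout. The barrier of this step: 12.4 kcal/mol at B3LYP-D3(BJ)/def2-SVP; 10.6 kcal/mol at B3LYP-D3(BJ)/def2-TZVP; the move, -1.8 kcal/mol. Its class, 326 steps computed alike, has a median of -1.7 kcal/mol for that change, with eight of ten from -2.0 kcal/mol to -1.2 kcal/mol: this step lies inside that span. The barrier at B3LYP-D3(BJ)/def2-SVP with the class's median added came within 0.5 kcal/mol of the barrier at B3LYP-D3(BJ)/def2-TZVP in eight of ten or more of these steps: allow for as much on a next step of the class. Held against this step: the sum, 10.7 kcal/mol, lies 0.1 kcal/mol from the barrier at B3LYP-D3(BJ)/def2-TZVP, 10.6 kcal/mol: inside the allowance.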